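`C[C@@H:9]([CH2:7]C#N)[N+:5](C)(C)[O-:3]`

Student: What has to happen to H7-O3, H7-C7 and C9-N5 in `C[C@@H:9]([CH2:7]C#N)[N+:5](C)(C)[O-:3]>>C/[CH:9]=[CH:7]\C#N.C[N:5](C)[OH:3]`?

Tutor: H7-O3 forms, H7-C7 breaks and C9-N5 breaks.

As drawn, from left to right, this step is a Cope elimination.

H7 passes from C7 to O3, and N5 leaves C9. The reactant is an amine oxide, neutral overall: N5 carries a formal positive charge and four bonds, to C9, to O3 and to two methyl groups, and O3 carries a formal negative charge. C9 is a stereocentre and bears a methyl group and one hydrogen beside C7 and N5. C7 bears the cyano group and two hydrogens, H7 among them. C7-C9 rises to a double bond in the nitrile product, drawn with the methyl group and the cyano group cis across it. The other product is a neutral hydroxylamine with two methyl groups on N5 and the former H7 on O3.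

Nothing was optimised in a solvent model: the gas-phase geometries are kept, and the energy in such a model is computed on them as they are; each barrier stands above the reactant at its lowest located minimum; the barriers told here are electronic energies, all at B3LYP-D3(BJ)/def2-SVP. This step has a barrier of 11.5 kcal/mol in the gas phase and one of 12.1 kcal/mol in a conductor-like polarizable continuum model of acetonitrile: the change of medium shifts the barrier by +0.6 kcal/mol. Looking at all 73 counted steps of this class, this change of medium moves the barrier by +4.5 kcal/mol in the median; +2.5 kcal/mol to +5.5 kcal/mol covers eight of ten steps; this step is one of the counted; it lies below that span. When a further step of the class is taken up, add 4.5 kcal/mol to its barrier in the gas phase to estimate the one in the conductor-like model of acetonitrile, plus or minus 2.0 kcal/mol, the span's greatest distance from the median; no error of a continuum model is in that margin, only the spread of the shift. With this step's own numbers the rule reads 11.5 kcal/mol plus 4.5 kcal/mol, or 16.0 kcal/mol; computed in the conductor-like model of acetonitrile, the barrier is 12.1 kcal/mol; the two lie 3.9 kcal/mol apart, outside the margin; without the 4.5 kcal/mol of the rule the gap is 0.6 kcal/mol, the smaller of the two: here the 4.5 kcal/mol takes the estimate further off.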